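The chloro member sets out the reaction: `Cl[C:4]([CH:9]=[CH2:5])=[CH2:7].CNC(=O)[CH:2]=[CH2:8]>>CNC(=O)[C@H:2]1[CH2:5][CH:9]=[C:4](Cl)[CH2:7][CH2:8]1`. In `[CH2:8]=[CH:2]C(=O)NC` the amide group sits on C2, and C8 beside it is a bare methylene end. In the diene `[CH2:5]=[CH:9][C:4](=[CH2:7])Cl` chlorine sits on C4, which is bonded to C7 and to C9, while C5 and C7 are the two methylene ends. Two bonds form, C5-C2 and C7-C8, and the product `CNC(=O)[C@H:2]1[CH2:5][CH:9]=[C:4](Cl)[CH2:7][CH2:8]1` holds a six-membered ring. C9-C4 rises to a double bond, while C5-C9, C4-C7 and C2-C8 each drop to a single bond.

The amide partner is common to all four members, and they differ only at position 4. There `[CH2:5]=[CH:9][C:4](=[CH2:7])C`, `[CH2:5]=[CH:9][C:4](=[CH2:7])F` and `[CH2:5]=[CH:9][C:4](=[CH2:7])Br` carry a methyl group, fluorine and bromine. Position 4 is no end of a new bond: it stands one bond from C7 and two bonds from C5. The chloro, fluoro and bromo members form one group, with a halogen bonded to position 4, and the methyl member stands apart with a carbon there.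

The forecaster reasoned that the amide group would withdraw electrons from the dienophile. It reasoned that the barrier would fall as the diene became richer in electrons. The forecaster thought that the methyl group would be a pure donor with no inductive pull, and it expected the lowest barrier there. The forecaster judged that each halogen would combine lone-pair donation with inductive withdrawal. Fluorine should withdraw most strongly and should leave the poorest diene. Bromine should keep the highest-lying occupied orbital among the halogen dienes, and chlorine should sit between bromine and fluorine. The forecaster concluded that the barriers would rise in the order methyl, bromo, chloro, fluoro.

Unless something else is named, an energy here is an electronic energy at ωB97M-V/def2-TZVP on geometries from B3LYP-D3(BJ)/def2-SVP in the gas phase, and a barrier is counted from the separated molecules. The blind forecast that the barriers would rise in the order the methyl member, the bromo member, the chloro member and the fluoro member does not hold: in rising order of the barrier in electronic energy above the separated molecules at ωB97M-V/def2-TZVP//B3LYP-D3(BJ)/def2-SVP in the gas phase: the bromo member, 16.3 kcal/mol, and the chloro member, 16.6 kcal/mol, about the same; the fluoro member, 17.9 kcal/mol, and the methyl member, 18.3 kcal/mol, about the same. The calculation gives a range of 2.0 kcal/mol between the lowest and the highest value of the barrier in electronic energy above the separated molecules at ωB97M-V/def2-TZVP//B3LYP-D3(BJ)/def2-SVP in the gas phase in the series. Beside it stands a range of 1.8 kcal/mol between the lowest and the highest value of the barrier in electronic energy above the separated molecules at B3LYP-D3(BJ)/def2-SVP in the gas phase in the series.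

Which quantity moves from member to member beside the barrier? In rising order of the reaction energy in electronic energy between the separate, relaxed molecules of the two sides at ωB97M-V/def2-TZVP//B3LYP-D3(BJ)/def2-SVP in the gas phase: the bromo member, -48.7 kcal/mol, and the chloro member, -48.5 kcal/mol, about the same; the fluoro member, -47.3 kcal/mol, and the methyl member, -47.1 kcal/mol, about the same. Does the reaction energy go along with the barrier here? Among the four members, in every pair that differs in both, the lower barrier in electronic energy above the separated molecules at ωB97M-V/def2-TZVP//B3LYP-D3(BJ)/def2-SVP in the gas phase goes with the lower reaction energy between the separate, relaxed molecules of the two sides.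

Turning to the transition states, the charges are IAO charges and the bond orders are of Wiberg's kind, in the IAO basis, at B3LYP-D3(BJ)/def2-SVP. The transition state is early in all four members. How far have the two new bonds come? C5-C2 stands at 27% of its change in bond order at the transition state of the chloro member, and C7-C8 stands at 43% of its change in bond order. For the methyl member, C5-C2 stands at 28% of its change in bond order at the transition state of the methyl member, and C7-C8 stands at 43% of its change in bond order. Among the halogen members, at the transition state of the fluoro member, C5-C2 is less advanced than C7-C8, and C7-C8 is further along than C5-C2 at the transition state of the bromo member.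

What of the charge on C7, the atom bonded to position 4? In rising order of the charge on C7 at the transition state: the fluoro member, -0.29 e; the chloro member, -0.26 e, and the bromo member, -0.25 e, and the methyl member, -0.25 e, about the same.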